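Which bonds are made and broken in `C[Si](C)(C)[C:6]1=[CH:1][C:5](=[O:9])[C:8](=[O:7])[O:2]1>>C[Si](C)(C)[C:6]([CH:1]=[C:5]=[O:9])=[O:2].[C-:8]#[O+:7]`, and what does each reacting atom bear in the products?

As drawn, from left to right, this step is a loss of carbon monoxide from a furan-2,3-dione to an alpha-oxoketene.

The reactant `C[Si](C)(C)[C:6]1=[CH:1][C:5](=[O:9])[C:8](=[O:7])[O:2]1` is a five-membered ring of O2, C6, C1, C5 and C8. C6 carries the trimethylsilyl group and is double-bonded to C1, which carries the one ring hydrogen. C5 and C8 are neighbouring carbonyl carbons, with O9 on C5 and O7 on C8, and C8 closes the ring through O2. Two bonds break, O2-C8 and C8-C5, and no bond forms between atoms that were apart. C8 leaves the ring with O7 as carbon monoxide, `[C-:8]#[O+:7]`, in which C8-O7 rises to a triple bond. The ring is open in the other product, `C[Si](C)(C)[C:6](=[O:2])[CH:1]=[C:5]=[O:9]`. There O2-C6 rises to a double bond, and C6 is now a ketone carbon bearing the trimethylsilyl group. C1-C6 drops to a single bond and C5-C1 rises to a double bond, and C5 is now doubly bonded to both C1 and O9.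

Measured from the reactant at its lowest located minimum, the two barriers share one level, B3LYP-D3(BJ)/def2-SVP in the gas phase, which also gave geometries and harmonic frequencies; in this class one molecule passes through the saddle point. No vibration is ever at rest; what all of them keep at absolute zero is the zero-point energy, and its change enters the barrier. With zero-point energy the barrier of this step reads 26.9 kcal/mol, in electronic energy 29.7 kcal/mol: they differ by the correction, -2.8 kcal/mol. Among 337 steps of this class the correction runs from -3.0 kcal/mol to -2.6 kcal/mol in four cases of five, with -2.8 kcal/mol as its median; the step told here lies inside that range. Taking 2.8 kcal/mol off the electronic barrier of each of these steps gave the one with zero-point energy to within 0.2 kcal/mol in at least four cases in five: the margin to keep. Here: 29.7 kcal/mol less 2.8 kcal/mol leaves 26.9 kcal/mol, against 26.9 kcal/mol computed: 0.0 kcal/mol apart, inside the margin.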